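How high is the barrier when one ring of this molecule turns past the other? Start with the drawing.

`c1([C@@H]2[C@@H](CNC2)NC(=O)c2o[c:8]([c:10](-[c:4]3[n:9]([CH3:6])nc[c:7]3[Cl:5])[cH:2]2)[Cl:1])ccc(C(F)(F)F)cc1`

It holds a furan ring joined to a pyrazole ring, with an amide arm on the furan leading to a pyrrolidine ring and its trifluoromethylphenyl group. The moving part is the bond C4-C10. No bond forms or breaks: this is a biaryl-type turn through the plane. Next to the axis, C7 bears a chlorine, N9 bears a methyl group, C2 bears a hydrogen and C8 bears a chlorine. In the flat form N9 lines up with C2, and C7 with C8. The source of both energies and geometries is OrbMol v2, a neural network potential.

The forecaster saw only the drawing and the motion, and reasoned that two five-membered rings splay their ring angles outward and hold neighbouring groups farther apart than two six-membered rings, which softened the crowding somewhat. Even so, the forecaster counted large groups on every flanking position except C2, where H2 is small. The form with the chlorines on C7 and C8 pressing together left the methyl group beside H2 as a mild contact, while the other form put the methyl group against the chlorine on C8 and the chlorine on C7 beside H2; each passage thus forced one serious contact between large groups, relieved only by bending substituents outward and slightly distorting the central bond. The forecaster judged that overlap between the electron-rich rings gave too little stabilisation in the flat form to compete with this strain, and therefore pictured a strongly twisted minimum. Weak overlap and an attraction between chlorine and the methyl hydrogens seemed to tilt that minimum a little away from a right angle. For the barrier the forecaster weighed a double clash at the ortho positions, eased by the five-membered geometry, and settled on a middling value, well below a locked biphenyl and clearly above a simple unhindered biaryl.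

The potential approximates ωB97M-V/def2-TZVPD. The twist of one ring against the other moves from about 55° through 1° at the transition state to about 55°. On the twist at the start the forecaster named 70°, which is about 15° too wide. The zero is the first minimum, in gas-phase electronic energy, unless noted. The calculation gives a saddle point 8.6 kcal/mol above the start in electronic energy and a free energy barrier of 10.6 kcal/mol at 298 K (Grimme's treatment of low modes). The barrier comes from a single starting conformer. The guess of 11.0 kcal/mol for the barrier in electronic energy lay 2.4 kcal/mol too high.

On the edge where N9 faces C2, the closest contact at the transition state is H6···H2 at 2.08 Å. Where C7 passes C8, the nearest approach is Cl5···Cl1 at 3.17 Å. The torsion angle N9-C4-C10-C8 measures 179° at the saddle. C4-C10 stands at 1.47 Å at the saddle, against 1.46 Å in the first minimum and 1.46 Å in the second minimum. The angle C4-C10-C2 runs from 128° in the first minimum to 126° in the transition structure and to 128° in the second minimum. The end lies at 0.7 kcal/mol in electronic energy against the start, which counts as level. In free energy at 298 K the end lies at 0.7 kcal/mol against the start. Only this passage was computed, not the one that brings N9 past C8.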